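Faced with `CC[C:9](=[C:7]=[O:10])[C:4](C)=[O:1].[CH:5]#[CH:6]>>CC[c:9]1[c:7](=[O:10])[cH:6][cH:5][o:1][c:4]1C`, the forecaster thought of a ring closure in which the stretch from O1 through C4 and C9 to C7 would take up both carbons of the triple bond. The step drawn here, read from left to right, is a [4+2] cycloaddition of an alpha-oxoketene with an alkyne to a 4H-pyran-4-one. Partner A is `CC[C:9](=[C:7]=[O:10])[C:4](C)=[O:1]`, which bears O1, C4, C7, C9 and O10, and partner B is `[CH:5]#[CH:6]`, which bears C5 and C6.

Before anything can be estimated, the drawing has to be read with care. Two bonds form, O1-C5 and C7-C6. The ring of the product has six members, and one of them is oxygen. The ethyl group stands on C9 and the methyl group on C4, while O10 remains on C7 as the ketone oxygen.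

What could be said of the two new contacts from the structures alone? The forecaster reasoned that C7 would be the most electrophilic site of partner A, and it thought that the triple bond would donate into that carbon. The forecaster reasoned that O1 would be a weaker nucleophile toward the alkyne carbon, so that O1-C5 should stay the longer contact at the saddle point. How high should the climb be, and where should the saddle point lie? The forecaster judged acetylene a poor and unpolarized partner, and it expected that this would hold the barrier up. The forecaster argued that using up a cumulated system and a triple bond should make the step strongly downhill, and it concluded that the saddle point should be early, with long forming bonds.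

A sceptic now wants the numbers, one question at a time. The height of the climb comes up for inspection here. Unless something else is named, an energy here is an electronic energy with zero-point energy at ωB97M-V/def2-TZVP on geometries from B3LYP-D3(BJ)/def2-SVP in the gas phase, and a barrier is counted from the separated molecules. For this step, the calculation gives a barrier in electronic energy with zero-point energy above the separated molecules at ωB97M-V/def2-TZVP//B3LYP-D3(BJ)/def2-SVP in the gas phase that comes to 26.3 kcal/mol. The blind forecast of 24.0 kcal/mol for the barrier in electronic energy with zero-point energy above the separated molecules at ωB97M-V/def2-TZVP//B3LYP-D3(BJ)/def2-SVP in the gas phase was 2.3 kcal/mol too low.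

And how does the step end in energy? It closes with a reaction energy in electronic energy with zero-point energy between the separate, relaxed molecules of the two sides at ωB97M-V/def2-TZVP//B3LYP-D3(BJ)/def2-SVP in the gas phase that comes to -53.1 kcal/mol.

What kind of point stands at the top of the climb? The optimised structure has a single imaginary frequency of 471i cm-1, and along the path the bonds change in one stage. How far apart are C7 and C6 in that structure? The saddle point has a C7-C6 distance of 2.08 Å at the transition state. The forecast of 2.15 Å for C7-C6 was 0.07 Å too long, which counts as a hit. And how far apart are O1 and C5? The same structure shows an O1-C5 distance of 2.18 Å. Concerning this carbon-oxygen contact, the forecast of 2.50 Å for O1-C5 was 0.32 Å too long. What do these contacts become? The path ends with a C7-C6 distance of 1.46 Å at the product end of the path and an O1-C5 distance of 1.35 Å.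

What of the orbitals of the two separate molecules? Partner A has the HOMO of partner A at -6.7 eV at B3LYP-D3(BJ)/def2-SVP and the LUMO of partner A at -1.4 eV at B3LYP-D3(BJ)/def2-SVP. Partner B has the HOMO of partner B at -8.0 eV at B3LYP-D3(BJ)/def2-SVP and the LUMO of partner B at 1.0 eV at B3LYP-D3(BJ)/def2-SVP. The gap from the HOMO of partner B to the LUMO of partner A at B3LYP-D3(BJ)/def2-SVP, 6.6 eV, is smaller than the gap from the HOMO of partner A to the LUMO of partner B at B3LYP-D3(BJ)/def2-SVP, 7.7 eV.

Does charge pass between the molecules on the way up? Bond orders are Wiberg bond orders in the IAO basis and charges are IAO charges, at B3LYP-D3(BJ)/def2-SVP. Partner B has given up 0.11 e of charge at the transition state, and partner A has taken up 0.11 e of charge at the transition state.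

How far have the bonds travelled at the top? The forming bonds carry a bond order of 0.19 for O1-C5 at the transition state and a bond order of 0.33 for C7-C6. The bonds already present stand with a bond order of 2.55 for C5-C6, a bond order of 1.41 for C9-C7 and a bond order of 1.60 for O1-C4. O1-C5 has covered 17% of the way to its product bond order, and C7-C6 has covered 30% of the way to its product bond order. On average the two forming bonds stand at 23% of their change in bond order. Where, then, does the saddle point stand along the path? The blind forecast that the transition state would be early holds: the saddle point is early.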